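The bonds to be made and broken are named by the atom labels in this drawing: `CCC(=O)[N-:6][N+:7](C)=[CH2:8].CC[C:2]#[CH:9]>>CCC(=O)[N:6]1[N:7](C)[CH2:8][CH:9]=[C:2]1CC`. The step drawn here, read from left to right, is a 1,3-dipolar cycloaddition of an azomethine imine to an alkyne. The azomethine imine carries its two formal charges on neighbouring nitrogens. N6 is the negative one and bears a propanoyl group. N7 is the positive one, bears a methyl group and is double-bonded to C8, a methylene end. The alkyne is a terminal one: C9 bears a single hydrogen, C2 bears an ethyl group, and a triple bond joins them. Two bonds form. C8-C9 joins the methylene end to the terminal alkyne carbon, and N6-C2 joins the acylated nitrogen to the carbon with the ethyl group. C8-N7 drops to a single bond, and C9-C2 drops to a double bond. What is new in the product is a five-membered ring made up of N6, N7, C8, C9 and C2, with no formal charge left on it. C2 now holds N6 and its ethyl group on the ring double bond, and C8 is a ring methylene between N7 and C9. Geometries from B3LYP-D3(BJ)/def2-SVP; on them electronic energies in the gas phase, barriers from the separated molecules. This step's barrier reads 6.7 kcal/mol at B3LYP-D3(BJ)/def2-SVP and 9.7 kcal/mol at B3LYP-D3(BJ)/def2-TZVP, a move by +3.0 kcal/mol. In its class the 392 steps computed alike have a median move of +4.2 kcal/mol; between +3.2 kcal/mol and +5.2 kcal/mol fall eight of ten moves: this step lies under the lower end of that span. The barrier at B3LYP-D3(BJ)/def2-TZVP of a next step computed alike is estimated by its barrier at B3LYP-D3(BJ)/def2-SVP with the class's median added, give or take 1.0 kcal/mol: for eight of ten or more of the counted steps the allowance was enough. Taken as it is, this step's barrier at B3LYP-D3(BJ)/def2-SVP misses the one at B3LYP-D3(BJ)/def2-TZVP by 3.0 kcal/mol; the sum comes to 10.9 kcal/mol with the median, 1.2 kcal/mol away: outside the allowance. This step belongs to the 392 steps counted.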